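You have two molecules here, and I want you to read the groups on their reacting atoms straight from the drawing: `CC(=O)O/[CH:6]=[CH:2]/[C:9](C)=[CH2:4].N#C[C:5]#[CH:8]>>CC(=O)O[C@H:6]1[CH:2]=[C:9](C)[CH2:4][C:5](C#N)=[CH:8]1`.

As drawn, from left to right, this step is a Diels-Alder reaction with an alkyne as the dienophile.

What is the diene? It is `[CH2:4]=[C:9](C)/[CH:2]=[CH:6]/OC(C)=O`, a chain of four carbons whose double bonds are C2-C6 and C4-C9, joined through the single bond C9-C2. C6 carries an acetoxy group, bound through oxygen, and one hydrogen; C2 carries one hydrogen; C9 carries a methyl group; and C4 is a methylene end.

And the dienophile? You have `[CH:8]#[C:5]C#N`, in which C5 bears a cyano group, C8 bears one hydrogen, and a triple bond joins the two.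

What do you find on the product side? One molecule, `CC(=O)O[C@H]1C=C(C)CC(C#N)=C1`, with a ring of six carbons.

Which bonds are new? C4-C5 forms and C6-C8 forms, each joining an end of the diene to an end of the alkyne. Which are gone? No bond is lost outright, but C2-C6 drops to a single bond, C4-C9 drops to a single bond, and C9-C2 rises to a double bond. C5-C8, the triple bond of the alkyne, is a double bond in the product. C6, with its acetoxy group, its hydrogen, C2 and C8 around it, is drawn as a stereocentre.

The energies are electronic, in the gas phase; a reaction energy is the difference between the separate, relaxed molecules of the two sides; the geometries come from B3LYP-D3(BJ)/def2-SVP and stay the same at both levels. This step's reaction energy is -63.7 kcal/mol at M06-2X/def2-TZVP and -67.6 kcal/mol at ωB97M-V/def2-TZVP: the reaction energy shifts by -3.9 kcal/mol. Among the 121 steps counted for this class, the median shift is -4.1 kcal/mol, with eight of ten between -5.1 kcal/mol and -3.3 kcal/mol; this step, one of those counted, lies inside that span. For a further step in this class, the estimate of the reaction energy at ωB97M-V/def2-TZVP is the value at M06-2X/def2-TZVP less 4.1 kcal/mol; the margin is 1.0 kcal/mol (how far the span above reaches from its median); the margin tells how well the one level can stand in for the other in this class, not how accurate either is. On this step: -63.7 kcal/mol less 4.1 kcal/mol gives -67.8 kcal/mol, against -67.6 kcal/mol at ωB97M-V/def2-TZVP; 0.2 kcal/mol apart, inside the margin.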